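`[CH2:5]=[CH:9][CH:1]=[CH2:8].O=[N+]([O-])[CH:3]=[CH2:6]>>O=[N+]([O-])[C@@H:3]1[CH2:8][CH:1]=[CH:9][CH2:5][CH2:6]1`

`[CH2:5]=[CH:9][CH:1]=[CH2:8].CN(C)C(=O)[CH:3]=[CH2:6]>>CN(C)C(=O)[C@@H:3]1[CH2:8][CH:1]=[CH:9][CH2:5][CH2:6]1`

Read from left to right, both reactions drawn here are of one class: each is a Diels-Alder reaction.

One group is the single change between these two drawings: the nitro member carries a nitro group on C3, and the dimethylcarbamoyl member carries a dimethylcarbamoyl group on that same atom. Every other atom is the same in both. The diene is butadiene in each case, a chain of four carbons running C5, C9, C1, C8, with double bonds at C5-C9 and C1-C8. Its partner is an alkene with the double bond C6-C3: nitroethene in the nitro member, and the dimethylamide of acrylic acid in the dimethylcarbamoyl member. In both reactions two bonds form. C5-C6 joins one end of the diene to the methylene end of the alkene, and C8-C3 joins the other end of the diene to the carbon with the group on it. C5-C9, C1-C8 and C6-C3 each drop to a single bond, and C9-C1 rises to a double bond. The changed group sits directly on C3, one of the two alkene carbons that take a new bond. Each product is a cyclohexene, a ring of six carbons with its double bond at C9-C1, and its group stays on C3.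

One set of geometries, from the gas phase, serves both media; all barriers here are electronic energies from one level, B3LYP-D3(BJ)/def2-SVP; the two barriers have one kind of zero: the separated molecules; a gap is called only where it is larger than 1.0 kcal/mol.

In the gas phase the barrier is 8.6 kcal/mol for the nitro member and 9.9 kcal/mol for the dimethylcarbamoyl member; the gap is 1.3 kcal/mol, and the lower barrier is the nitro member's.

In a conductor-like polarizable continuum model of acetonitrile one finds a barrier of 8.8 kcal/mol for the nitro member and of 11.6 kcal/mol for the dimethylcarbamoyl member, a gap of 2.8 kcal/mol with the nitro member as the lower.

Between the gas phase and the conductor-like model of acetonitrile the two barriers move by +0.2 kcal/mol (the nitro member) and +1.7 kcal/mol (the dimethylcarbamoyl member); the dimethylcarbamoyl member's barrier less the nitro member's makes a gap of +1.3 kcal/mol before the change and of +2.8 kcal/mol after, a move of 1.5 kcal/mol.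

Over 3,459 counted pairs, made of 3,704 reactions of this class, 0.8 kcal/mol is the median size of a barrier's move and 0.4 kcal/mol that of a gap's; eight of ten gaps move by 1.0 kcal/mol or less; among the 2,014 pairs with a called gap in the gas phase the order is the same in the conductor-like model of acetonitrile for 1,714, the other way round for 3 and too close to call for 297; the count holds this pair too.

Where a further pair of the class comes in, the gap in the conductor-like model of acetonitrile is estimated as the gap in the gas phase, plus or minus 1.0 kcal/mol in eight cases of ten; a single barrier is another matter: its median move, 0.8 kcal/mol, is at least twice the gap's, 0.4 kcal/mol; these numbers leave aside how near the continuum model comes to the truth.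

The gap of this pair moves by 1.5 kcal/mol, which lies beyond the 1.0 kcal/mol of eight in ten; the nitro member has the lower barrier in the gas phase and in the conductor-like model of acetonitrile alike: the order holds.

How often such an estimate holds was counted on some computed cases of the class; for further cases it may hold less often.

The gas-phase barriers are better taken from ωB97M-V/def2-TZVP, which on the same geometries gives 15.6 kcal/mol for the nitro member and 16.4 kcal/mol for the dimethylcarbamoyl member.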